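`C1CO[B:1]([CH3:4])O1.Fc1c(F)c(F)c([C:7](=[O:2])[OH:6])c(F)c1F`

I start with what is drawn. B1 sits in a five-membered ring, held by two oxygens of the diol, and it carries the methyl carbon C4. The acid has C7 with the carbonyl oxygen O2 and the hydroxyl oxygen O6. H6 sits on O6. C7 stands on a phenyl ring with five fluorines.

The reaction as drawn is `C1CO[B:1]([CH3:4])O1.Fc1c(F)c(F)c([C:7](=[O:2])[OH:6])c(F)c1F>>[CH4:4].Fc1c(F)c(F)c([C:7]([O:2][B:1]2OCCO2)=[O:6])c(F)c1F`.

As drawn, from left to right, this step is a protonolysis of a carbon-boron bond by a carboxylic acid through a six-membered ring.

I count the changes. B1-O2 forms and C4-H6 forms. B1-C4 breaks and H6-O6 breaks. In the drawing, O6-C7 rises to a double bond and C7-O2 drops to a single bond. C4 and H6 leave as methane. B1 stays on O2.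

Before any number, I set down what a forecaster expected from these structures. The forecaster judged that the two ring oxygens would leave B1 only moderately Lewis acidic. It reasoned that O2 could still reach B1. The forecaster thought a methyl carbon would be a poor proton acceptor. It reasoned that C4-H6 would form only after B1-C4 had stretched considerably. The forecaster expected two stages. B1 and O2 should bond in the first stage. H6 should pass from O6 to C4 in the second, with B1 releasing C4. The transition state should be late and dominated by the proton transfer to carbon. The forecaster also guessed a figure for the barrier.

I turn to the calculation now. Unless the sentence names something else, read every energy as electronic energy at B3LYP-D3(BJ)/def2-SVP in the gas phase and every barrier as measured from the complex of the two partners. By bond order is meant the Wiberg bond order in the IAO basis.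

I watch four bonds along the path: B1-O2, C4-H6, B1-C4 and H6-O6. At 2% of the stretch of the path in which the bonds change, the electronic energy at B3LYP-D3(BJ)/def2-SVP in the gas phase is 16.7 kcal/mol above the complex of the two partners, with B1-O2 at 2.05 Å (bond order 0.24), C4-H6 at 2.10 Å (0.03), B1-C4 at 1.59 Å (0.96), H6-O6 at 0.98 Å (0.79).

Where does the transition state lie? The transition state lies at 62% of the stretch of the path in which the bonds change.

I read the same four bonds at that point, with H6 as the atom to watch. At 62% of the stretch of the path in which the bonds change, the electronic energy at B3LYP-D3(BJ)/def2-SVP in the gas phase is 37.8 kcal/mol above the complex of the two partners, with B1-O2 at 1.55 Å (bond order 0.69), C4-H6 at 1.36 Å (0.37), B1-C4 at 1.82 Å (0.59), H6-O6 at 1.28 Å (0.38).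

The path goes on beyond the point at 62% of that stretch: the energy there is still 48.1 kcal/mol above the minimum at the product end of the path. The step has a reaction energy of -10.3 kcal/mol at B3LYP-D3(BJ)/def2-SVP in the gas phase, in electronic energy, between the minima at the two ends of the path.

How high is the climb? The calculation gives a barrier of 38.0 kcal/mol at ωB97M-V/def2-TZVP//B3LYP-D3(BJ)/def2-SVP in the gas phase, in electronic energy, above the complex of the two partners. The path itself carries a barrier of 37.8 kcal/mol at B3LYP-D3(BJ)/def2-SVP in the gas phase, in electronic energy, above the complex of the two partners. The blind forecast of 28.0 kcal/mol for the barrier in electronic energy above the complex of the two partners at B3LYP-D3(BJ)/def2-SVP in the gas phase proved 9.8 kcal/mol too low.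

As for the place of the saddle point, the blind forecast that the transition state would be late does not hold: the four forming and breaking bonds have made 49% of their change in bond order at the transition state, on average: by that measure (under 40% early, over 60% late) it is central; where it lies on the way, in per cent of the stretch, is another measure.

Which bond stands ahead at the transition state? B1-O2 is further along than C4-H6 at the transition state. At the transition state, B1-C4 and C4-H6 are about equally far along.

And how do the four bonds spread over the stretch? B1-O2 has made half of its change by 42% of the stretch of the path in which the bonds change, and C4-H6 has made half of its change by 65% of that stretch. B1-C4 has made half of its change by 65% of that stretch, and H6-O6 has made half of its change by 62% of that stretch.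

Turning to the sequence, the blind forecast that B1-O2 would change before C4-H6 along the path has the numbers leaning its way: they put B1-O2 ahead, though not by enough on every measure for a firm call.

Last, the shape of the path: the forecast that the path would run in two stages does not hold: the path has a single stage.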